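The bonds to name in `O=[C:3]1[CH2:5]/[C:9](=C/OC(F)(F)F)[O:6]1>>O=[C:3]=[CH2:5].FC(F)(F)OC=[C:9]=[O:6]` are C5-C9 and C3-O6. The step drawn here, read from left to right, is a [2+2] cycloreversion of a 4-alkylidene beta-lactone to two ketenes. The molecule on the left is a lactone with a four-membered ring, made up of three carbons and one oxygen. C3 is the carbonyl carbon of that lactone, and it carries the ring oxygen O6 as its single-bonded partner. C5 is a methylene carbon with two hydrogens. C9 carries the alkylidene double bond, and the other carbon of that double bond holds one hydrogen and the trifluoromethoxy group. Cutting the ring takes two breaks: C5-C9 breaks, and C3-O6 breaks in the same step. No new bond joins atoms that were apart on the left, and the ring is gone on the right. Two bonds of the ring stay and change character instead: C5-C3 rises to a double bond, and O6-C9 rises to a double bond. One product is plain ketene, with C3 as its central carbon and C5 as its methylene end. The other product is a ketene with C9 as its central carbon and O6 as its oxygen, and its far end is the carbon that holds the trifluoromethoxy group. The class is one in which one molecule becomes two; both reaction energies are taken between the separate, relaxed molecules of the two sides, the reactant side's energy being taken off the product side's; everything here is at B3LYP-D3(BJ)/def2-SVP in the gas phase, the geometries and harmonic frequencies too; 298.15 K, every species an ideal gas at 1 atm. The electronic reaction energy of this step, 34.7 kcal/mol, becomes 17.4 kcal/mol in free energy: the correction amounts to -17.3 kcal/mol. One molecule ends as two, so vibration has turned into free motion: the entropy term alone comes to -13.5 kcal/mol; beside the entropy term stands -3.8 kcal/mol of zero-point energy and thermal enthalpy. Taking every class together, over 8,144 computed steps in which one molecule becomes two, none larger than 24 non-hydrogen atoms, -15.1 kcal/mol is the median correction, and from -17.1 kcal/mol to -13.3 kcal/mol lie four in five; a step of an unknown class can go by this: take 15.1 kcal/mol off its electronic reaction energy, give or take 2.0 kcal/mol. That margin comes from the steps counted, most of which lose a small molecule, and does not hold for every class: many steps that split a molecule take off about 18 kcal/mol. In this class by itself 54 steps are counted: a median correction of -17.2 kcal/mol, with four in five from -17.7 kcal/mol to -16.9 kcal/mol; this step lies inside that range. The reaction energy in free energy of a further step of this class is estimated by its electronic reaction energy less 17.2 kcal/mol, the margin being 0.5 kcal/mol, as far as that range reaches from the median; neither margin says how accurate a reaction energy is at this level: each measures the spread of the correction. Worked on this step, the rule by the count of molecules gives 19.6 kcal/mol; computed: 17.4 kcal/mol; 2.2 kcal/mol apart, outside the count's margin of 2.0 kcal/mol. The class's rule on this step: 34.7 kcal/mol less 17.2 kcal/mol gives 17.5 kcal/mol, 0.1 kcal/mol from the computed 17.4 kcal/mol, inside the class's margin of 0.5 kcal/mol; on this step the class's rule is the closer of the two.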